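`C/[N:3]=[C:6](\C)[O:5][C:4](=O)c1cccc([N+](=O)[O-])c1`

Take N3-C4, the bond to be made, and O5-C4, the bond to be broken, and find them in the reaction as drawn: `C/[N:3]=[C:6](\C)[O:5][C:4](=O)c1cccc([N+](=O)[O-])c1>>C[N:3]([C:6](C)=[O:5])[C:4](=O)c1cccc([N+](=O)[O-])c1`.

As drawn, from left to right, this step is a Mumm rearrangement.

What is the reactant? Read along its chain, `C/[N:3]=[C:6](\C)[O:5][C:4](=O)c1cccc([N+](=O)[O-])c1`. Start at N3: this nitrogen carries one methyl group and a double bond to C6. C6 carries a second methyl group and a single bond to O5. O5 is bonded on its other side to C4, a carbonyl carbon with its own doubly bonded oxygen. C4 also carries a benzene ring, and a nitro group stands on that ring meta to C4.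

Where does C4 go? It passes from O5 to N3. C6-O5 rises to a double bond, and C6-N3 drops to a single bond.

Now look at the product, `C[N:3]([C:6](C)=[O:5])[C:4](=O)c1cccc([N+](=O)[O-])c1`. What surrounds N3 here? You count three carbon neighbours: its methyl group, C6 and C4. C6 and C4 are both carbonyl carbons, and they are joined through N3. C6 belongs to an acetyl group, and C4 to a nitrobenzoyl group.

Do you find a hydrogen on N3? You find none, on either side of the arrow. Which atoms carry formal charges? In both molecules, those charges stand on the nitro group alone. O5 ends up as a carbonyl oxygen, with C6 as its one neighbour.

A barrier is counted from the reactant at its lowest located minimum; no structure was relaxed in a solvent model: each such model acts on the gas-phase geometries as they are; the barriers told here are electronic energies, all at B3LYP-D3(BJ)/def2-SVP.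

This step has a barrier of 17.8 kcal/mol in a conductor-like polarizable continuum model of acetonitrile and one of 17.4 kcal/mol in the SMD (solvation model based on density) continuum model of acetonitrile, a shift of -0.4 kcal/mol with the change of model.

Among the steps counted for the class, 155 in all, the shifts centre on a median of -0.5 kcal/mol, with eight of ten inside -0.8 kcal/mol to -0.3 kcal/mol; this step belongs to those counted and lies within that span.

With a further step of the class in view, take 0.5 kcal/mol off the value in the conductor-like model of acetonitrile, and the result estimates that step's barrier in the SMD model of acetonitrile, the margin being 0.3 kcal/mol (so far does the span reach from its median); the margin takes up the spread of the shift: how near a continuum model comes to a real solvent is another matter; at 0.3 kcal/mol the margin is over half of the median's 0.5 kcal/mol: the rule says which way the barrier shifts rather than how far.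

Worked through for this step, 17.8 kcal/mol less 0.5 kcal/mol equals 17.3 kcal/mol, while the SMD model of acetonitrile gives 17.4 kcal/mol; the two lie 0.1 kcal/mol apart, inside the margin; with nothing taken off the gap would be 0.4 kcal/mol.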